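`C[C:7](c1ccccc1)=[N+:3]=[N-:6].FC[C:9]#[CH:8]`

Five atoms make up the ring in which the bonds change: C7, N3 and N6 of the diazo compound, and C8 and C9 of the alkyne, in the reaction `C[C:7](c1ccccc1)=[N+:3]=[N-:6].FC[C:9]#[CH:8]>>C[C@:7]1(c2ccccc2)[N:3]=[N:6][CH:8]=[C:9]1CF`. The step drawn here, read from left to right, is a 1,3-dipolar cycloaddition of a diazo compound to an alkyne.

On the left, C7 carries a methyl group and a phenyl ring and is doubly bonded to N3. N3 bears a formal positive charge and is doubly bonded to N6, the terminal atom of the chain, which bears a formal negative charge. In the other partner, C9 carries the fluoromethyl group and is triply bonded to C8, which carries one hydrogen.

Two bonds form, C7-C9 and N6-C8. They join the two ends of the chain to the two atoms of the triple bond: C7 goes to C9, the carbon with the fluoromethyl group, and N6 goes to C8, the carbon with the hydrogen. C7-N3 is drawn double on the left and single on the right, and C9-C8 is drawn triple on the left and double on the right. The product on the right is a ring of five atoms, and the formal charges are gone.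

What follows is electronic energy at B3LYP-D3(BJ)/def2-SVP in the gas phase, with each barrier counted from the complex of the two partners, wherever nothing else is named. By bond order is meant the Wiberg bond order in the IAO basis, by charge the IAO charge. The atoms to look at are C7 and C9, and N6 and C8: the point at 25% of the stretch of the path in which the bonds change has an electronic energy at B3LYP-D3(BJ)/def2-SVP in the gas phase of 15.9 kcal/mol above the complex of the two partners, with 2.43 Å for C7-C9 (bond order 0.17), 2.29 Å for N6-C8 (0.20).

Where does the transition state lie? The transition state comes at 35% of the stretch of the path in which the bonds change.

How high is that saddle point? The climb to it comes out as a 17.0 kcal/mol barrier above the complex of the two partners, in electronic energy at B3LYP-D3(BJ)/def2-SVP in the gas phase. Beside it stands an 18.9 kcal/mol barrier above the complex of the two partners, in electronic energy at ωB97M-V/def2-TZVP//B3LYP-D3(BJ)/def2-SVP in the gas phase.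

How far have the new bonds come at that saddle point? At the transition state the two forming bonds stand, on average, at 27% of their change in bond order; under 40% counts as early and over 60% as late, so it is early; the per cent of the stretch measures something else, the place on the way.

Do C7-C9 and N6-C8 change together or one after the other? Along the path C7-C9 and N6-C8 change together. Each of the two has its own mark on the path: C7-C9 is half changed at 52% of the stretch of the path in which the bonds change, and N6-C8 is half changed at 52% of that stretch. Along the path the bonds change in one stage.

Then C7-C9 and N6-C8 come back into view: the point at 77% of the stretch of the path in which the bonds change has an electronic energy at B3LYP-D3(BJ)/def2-SVP in the gas phase of 9.6 kcal/mol below the complex of the two partners, with 1.85 Å for C7-C9 (bond order 0.78), 1.74 Å for N6-C8 (0.84). The path goes on beyond the point at 77% of that stretch: the energy there is still 34.6 kcal/mol above the minimum at the product end of the path. The calculation finds a reaction energy that comes to -44.2 kcal/mol between the minima at the two ends of the path, in electronic energy at B3LYP-D3(BJ)/def2-SVP in the gas phase.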